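`O=c1o[cH:6][cH:5][cH:4][cH:8]1.c1coc([CH:9]=[CH2:3])n1>>O=C1O[C@H:6]2[CH:5]=[CH:4][C@@H:8]1[C@H:9](c1ncco1)[CH2:3]2`

`O=c1o[cH:6][cH:5][cH:4][cH:8]1.Cc1ccc([CH:9]=[CH2:3])cc1>>Cc1ccc([C@H:9]2[C@@H:8]3C(=O)O[C@@H:6]([CH:5]=[CH:4]3)[CH2:3]2)cc1`

As drawn, from left to right, either reaction is a Diels-Alder reaction of a 2-pyrone with an alkene.

One group is swapped between the two drawings, and it stands on C9 of the alkene. The oxazol-2-yl member carries an oxazole ring there, joined through the ring carbon that lies between oxygen and nitrogen. The 4-methylphenyl member carries a benzene ring there, with its methyl group opposite the point of attachment. The pyrone is the same in both: a six-membered ring of five carbons and one oxygen. Going round from the ring oxygen, the atoms run C6, C5, C4, C8, and then the carbonyl carbon, which closes the ring back to that oxygen. The drawing has double bonds at C5-C6 and C8-C4, joined by C4-C5, and these four carbons are the diene. In each alkene, C3 is the bare methylene end and C9 is the carbon that bears the group.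

Two bonds form, C8-C9 and C6-C3, and no bond breaks. C5-C6, C8-C4 and C9-C3 each drop to a single bond, and C4-C5 rises to a double bond. The changed group sits directly on a reacting atom: C9 is one end of the new bond C8-C9. Each product is a bridged lactone with C6 and C8 as bridgeheads. Three links join them: C5 and C4 with their double bond, C3 and C9, and the ring oxygen with the carbonyl carbon. The oxazole or methylbenzene ring ends up on C9, next to the bridgehead C8.

Each structure is optimised at B3LYP-D3(BJ)/def2-SVP, and the harmonic frequencies are computed on it at the same level; for either member a barrier is the height above the separated molecules; no lower barrier is named where the two lie within 1.0 kcal/mol; all barriers here come from one level, B3LYP-D3(BJ)/def2-SVP, in the gas phase; 298.15 K and 1 atm, ideal gas, are the conditions of the free energies; the free energy, unlike the electronic energy, counts that two separate molecules give up free motion to reach one saddle point.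

The oxazol-2-yl member comes to a barrier of 12.6 kcal/mol in electronic energy, the 4-methylphenyl member to one of 13.3 kcal/mol; the gap, 0.7 kcal/mol, is too close to call.

The oxazol-2-yl member's barrier stands at 27.1 kcal/mol and the 4-methylphenyl member's at 28.2 kcal/mol in free energy; the oxazol-2-yl member's is the lower by 1.1 kcal/mol.

Between electronic energy and free energy the two barriers move by +14.5 kcal/mol (the oxazol-2-yl member) and +14.9 kcal/mol (the 4-methylphenyl member); the 4-methylphenyl member's barrier less the oxazol-2-yl member's makes a gap of +0.7 kcal/mol before the change and of +1.1 kcal/mol after, a move of 0.4 kcal/mol.

Among 178 counted pairs that 125 reactions of the class form, a gap moves by 0.4 kcal/mol in the median where a barrier moves by 15.0 kcal/mol (sizes alone), and by 0.7 kcal/mol or less in eight pairs of ten; of the 128 pairs whose gap is called in electronic energy, the order in free energy is the same in 116, the reverse in 1 and too close to call in 11; this pair is one of those counted.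

As for a further pair of this class, the gap in free energy is usually found within 0.7 kcal/mol of the gap in electronic energy; the barriers themselves move at least twice as far: 15.0 kcal/mol in the median against 0.4 kcal/mol; the 0.7 kcal/mol comes from the spread of the gaps' moves and says nothing of the error of the harmonic treatment.

For this pair the gap's move is 0.4 kcal/mol: within the 0.7 kcal/mol that covers eight cases of ten; in electronic energy the two are too close to call; in free energy the oxazol-2-yl member has the lower barrier.

How often such an estimate holds was counted on some computed cases of the class; for further cases it may hold less often.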